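`[Pd:1]<-1([c:4]2c(OC)ccnc2C[S@+](c2nc3cscc3[nH]2)[O-])([Br:6])(<-[C:3]2N(c3c(C)cc(cc3C)C)CCN2c2c(cc(C)cc2C)C)<-[CH2:2]=[CH2:5]1`

Next to Pd1 sit the pyridine carbon C4 and the ethene unit C2-C5, and the ring around C4 carries a methoxy group on one flank and a sulfinylmethyl arm on the other. Here is the step: `[Pd:1]<-1([c:4]2c(OC)ccnc2C[S@+](c2nc3cscc3[nH]2)[O-])([Br:6])(<-[C:3]2N(c3c(C)cc(cc3C)C)CCN2c2c(cc(C)cc2C)C)<-[CH2:2]=[CH2:5]1>>[Pd:1]1(<-[c:4]2(c(OC)ccnc2C[S@+](c2nc3cscc3[nH]2)[O-])[CH2:5][CH2:2]1)([Br:6])<-[C:3]1N(c2c(cc(C)cc2C)C)CCN1c1c(cc(cc1C)C)C`

An arrow in the drawing marks a ligand atom that lends electrons to the metal, and arrows from neighbouring carbons stand for one side-on hold. In the starting complex Pd1 bears a dimesityl imidazolidinylidene carbene and bromide. The step is the shift of an aryl carbon from palladium to a bound alkene. As drawn, C4-C5 forms, Pd1-C5 breaks, C2-C5 drops from a double to a single bond, Pd1-C2 goes from an arrow to a single bond and Pd1-C4 loosens. Both geometries and energies were taken from the neural network potential OrbMol v2. C4 stays on Pd1 at the end in a looser hold, drawn as an arrow. In the end drawing, Pd1, C2, C5 and C4 form a ring.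

The forecaster saw the drawing, the kind of step, the method and a note on the starting form, and no number. The forecaster pictured a neutral square-planar centre with the aryl carbon opposite bromide, which put the alkene opposite the carbene and beside the migrating aryl, a geometry it judged well suited to insertion. It reasoned that the strong carbene donor would weaken the metal's hold on the alkene and help the barrier, and that little rotation stood in the way of the ring-like arrangement at the saddle. Against that, it judged that a neutral bromide complex offered a less electrophilic metal than a cationic one, which argued for a moderate barrier rather than a tiny one. It expected the groups flanking the aryl carbon to keep the ring roughly perpendicular to the coordination plane, letting its pi system lean toward C5, and it judged that the methoxy side made the aryl a decent migrating group despite the poorer pyridine ring. For the overall change it weighed a weak alkene hold and a palladium-aryl bond against a new carbon-carbon sigma bond and a palladium-alkyl bond, with the ipso contact at C4 partly filling the vacant site, and called the step clearly downhill. It pictured the saddle as fairly early to middling, with Pd1-C4 only slightly stretched.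

What did the calculation find at the saddle point? C4-C5 is 1.91 Å at the saddle, against 2.68 Å before the step and 1.53 Å after the step. For C4-C5 at the saddle point the forecast was 2.03 Å, 0.12 Å too long. Pd1-C4 passes from 2.05 Å before the step to 2.15 Å in the transition state. On Pd1-C4 at the saddle point the forecaster offered 2.09 Å, which is 0.06 Å too short. At the transition state Pd1-C5 reads 2.41 Å; it is 2.38 Å before the step and 2.71 Å after the step. At the saddle point Pd1-C2 is 2.07 Å, after the step 2.02 Å. C2-C5 moves from 1.35 Å through 1.43 Å in the transition state to 1.52 Å. Pd1-C3 stands at 2.10 Å at the saddle point, against 2.02 Å before the step and 2.16 Å after the step. At the saddle point Pd1-Br6 measures 2.48 Å; it is 2.53 Å before the step and 2.44 Å after the step. At the start C4 stands across Pd1 from Br6, at the end C2 from C3; forms with the ligands rearranged were not computed. The remaining steps of the cycle were not computed. The alkene starts near the plane of the other ligands, so no turn from an upright form is in the barrier. OrbMol v2 was fitted to ωB97M-V/def2-TZVPD; a small network trained at that level on like steps corrected the electronic energies. Now for the energies. Numbers mean gas-phase electronic energy, measured from the starting form. The calculation finds a barrier that comes to 17.4 kcal/mol. The barrier comes from one initial conformer. The guess for the barrier, 15.0 kcal/mol, lay 2.4 kcal/mol too low. The second minimum sits 1.1 kcal/mol above the first. The guess for the end minus the start, -12.0 kcal/mol, came out 13.1 kcal/mol too low.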